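The question is this: for the step `CC(C)(C)O[C@:2](Oc1ccccc1)([N@H+:3]1C[C@@H](Oc2ccc(Cl)cc2)C[C@H]1C(=O)O)[O-:4].[nH:7]1cccc[c:9]1=[O:8]>>[N:3]1([C@@H](C[C@H](Oc2ccc(cc2)Cl)C1)C(=O)O)[C@:2](OC(C)(C)C)(Oc1ccccc1)[OH:4].c1c[n:7][c:9](cc1)[OH:8]`, how high is the barrier and where do the protons H7 and H3 stand at the transition state?

On seeing the structures the forecaster thought of the pyridone as a shuttle with two functions. It reasoned that N7 would hand H7 to O4 while O8 would take H3 from N3.

As drawn, the step is a proton relay through 2-pyridone which converts a zwitterionic tetrahedral adduct into the neutral one.

The substrate `CC(C)(C)O[C@:2]([O-:4])(Oc1ccccc1)[N@H+:3]1C[C@@H](Oc2ccc(Cl)cc2)C[C@H]1C(=O)O` carries a formal positive charge on N3, which bears H3, and a formal negative charge on O4, which is bonded to C2. The pyridone `c1ccc[nH:7][c:9]1=[O:8]` has H7 on N7 and O8 on C9. On the product side stand `C(=O)(O)[C@@H]1C[C@@H](C[N:3]1[C@@:2](Oc1ccccc1)(OC(C)(C)C)[OH:4])Oc1ccc(Cl)cc1` and `[OH:8][c:9]1[n:7]cccc1`, with the former H7 on O4 and the former H3 on O8. The bonds O4-H7 and H3-O8 form, and the bonds N3-H3 and N7-H7 break.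

In the gas phase the forecaster expected the charge-separated substrate to lie very high in energy. The forecaster judged that the ring formed by O4, H7, N7, C9, O8, H3, N3 and C2 would be well suited to the transfer and would need little distortion. From this the forecaster inferred a value for the barrier.

The forecaster expected the two transfers to be concerted but clearly asynchronous. It reasoned that O4 would be the strongest base present and that the N7-H7 bond would be fairly acidic. It therefore expected H7 to move first. The forecaster argued that O8 of the neutral pyridone would be only a moderate base. Moving H3 to O8 should therefore be less favourable until negative charge had built up on the pyridone. The forecaster expected the energy maximum to come once H7 had largely moved over to O4. The ring should then pull H3 off N3. The forecaster expected H7 to sit nearer to O4 than to N7 at the transition state. It expected the N7-H7 bond to be well stretched and the O4-H7 bond to be nearly formed but long.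

OrbMol v2 (a neural network potential) gave structures and energies. As a convention, the scale is gas-phase electronic energy, from the starting minimum; in that minimum the molecules form a single complex.

For the step as a whole the calculation returns a reaction energy of -3.5 kcal/mol between the two end minima, where the products lie together as one complex. The climb to the transition state comes out as a barrier of 5.7 kcal/mol. The blind forecast of 3.5 kcal/mol for the barrier lies 2.2 kcal/mol under the calculated value. The barrier counts from a single arrangement and conformer of the partners, and a lower one may exist.

Next comes the proton H3. In the reactant N3 holds H3 with N3-H3 of length 1.05 Å at the path's start. The optimised saddle point shows N3-H3 at 1.14 Å at the saddle point and an H3-O8 distance of 1.39 Å at the saddle point. In the product O8 holds the former H3 with an H3-O8 length of 0.99 Å at the product end of the path.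

GFN2-xTB provided the Wiberg bond orders. The two bonds to H3 show an N3-H3 bond order of 0.62 at the saddle and an H3-O8 bond order of 0.27. The two bonds to H7 show an N7-H7 bond order of 0.36 and an O4-H7 bond order of 0.50. Of the carbon-oxygen bonds, the saddle point has a C2-O4 bond order of 1.13 and an O8-C9 bond order of 1.35.

There remains the proton H7. In the reactant N7 holds H7 with N7-H7 at 1.04 Å at the path's start. The computed saddle point has N7-H7 at 1.34 Å in the transition structure. The forecast of 1.38 Å for N7-H7 is 0.04 Å longer than the calculated value.

On the oxygen side, the product has O4-H7 at 0.99 Å at the product end. The saddle point shows O4-H7 of length 1.16 Å in the transition structure. The guess of 1.14 Å for O4-H7 is 0.02 Å shorter than the calculated value. The potential approximates ωB97M-V/def2-TZVPD. To agree with DFT on like steps, the energy of the saddle point was lowered by three tenths of a kcal/mol. Zero-point energy is missing from the electronic energies, and a hydrogen moves in this step.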